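`c1ccc([C:2]#[N+:5][S-:3])cc1.C[C:6](c1ccoc1)=[CH2:7]`

How far does swapping one group on C6 move the barrier, and what at the transition state moves with it?

Two reactions, one change. The shared partner is `[S-:3][N+:5]#[C:2]c1ccccc1`, with the phenyl group on C2, N5 next to it carrying the formal positive charge, and S3 at the open end carrying the formal negative charge. The 3-furyl member runs as `c1ccc([C:2]#[N+:5][S-:3])cc1.C[C:6](c1ccoc1)=[CH2:7]>>C[C@@:6]1(c2ccoc2)[C:2](c2ccccc2)=[N:5][S:3][CH2:7]1`. The methoxy member, with the alkene `C=C(C)OC`, runs as `c1ccc([C:2]#[N+:5][S-:3])cc1.CO[C:6](C)=[CH2:7]>>CO[C@:6]1(C)[C:2](c2ccccc2)=[N:5][S:3][CH2:7]1`. Both alkenes carry a methyl group on C6 and a bare methylene end, C7. The one difference is the other group on C6: a 3-furyl group attached through a ring carbon, or a methoxy group attached through oxygen.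

As drawn, C2-C6 forms and S3-C7 forms in the same step, and C6-C7 drops to a single bond. C2-N5 is drawn triple on the reactant side and double on the product side. The product is a five-membered ring holding one sulfur and one nitrogen. The varied group sits directly on C6, an atom that gains a bond. C7, the other alkene carbon that gains a bond, is its neighbour.

What does that one group do to the barrier? Does it touch both new bonds at the transition state, or one of them?

Start with the energy. What follows is electronic energy at ωB97M-V/def2-TZVP on geometries from B3LYP-D3(BJ)/def2-SVP in the gas phase, with each barrier counted from the separated molecules, wherever nothing else is named. For this pair, going from the methoxy member to the 3-furyl member lowers the barrier in electronic energy above the separated molecules at ωB97M-V/def2-TZVP//B3LYP-D3(BJ)/def2-SVP in the gas phase by 7.6 kcal/mol, from 16.6 kcal/mol to 9.0 kcal/mol. Beside it stands a second pair of barriers, and the barrier in electronic energy above the separated molecules at B3LYP-D3(BJ)/def2-SVP in the gas phase for the 3-furyl member, 5.6 kcal/mol, is lower than that for the methoxy member, 11.2 kcal/mol.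

Now each transition state, bond by bond. The group stands on C6. The bond to ask about now is C2-C6, with the phenyl-bearing C2 as its other atom in both members. C2-C6 at the transition state of the 3-furyl member, 2.30 Å, is longer than that bond at the transition state of the methoxy member, 2.24 Å. Then the methylene end of the alkene, where S3 meets C7. At that end, S3-C7 at the transition state of the 3-furyl member, 2.51 Å, is shorter than that bond at the transition state of the methoxy member, 2.60 Å.

A second measure comes next. The bond orders are of Wiberg's kind, in the IAO basis, at B3LYP-D3(BJ)/def2-SVP. How much of the change is done at the saddle point, counted over both new bonds? The mean share of their change in bond order that the two forming bonds have made at the transition state of the methoxy member, 33%, and that at the transition state of the 3-furyl member, 34%, are about the same. Leave that pair of figures as it stands. Where on the path does each saddle point sit? The transition state is early in both members. How evenly do the two bonds change? The synchronicity at the transition state of the methoxy member, 1.00, is larger than that at the transition state of the 3-furyl member, 0.86.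

Then the other end of the step, the finished ring in each member. The reaction energy in electronic energy between the separate, relaxed molecules of the two sides at ωB97M-V/def2-TZVP//B3LYP-D3(BJ)/def2-SVP in the gas phase for the 3-furyl member, -47.4 kcal/mol, is lower than that for the methoxy member, -45.3 kcal/mol.

Does the S3-C7 distance at the transition state go along with the barrier in this pair?

In this pair the lower barrier in electronic energy above the separated molecules at ωB97M-V/def2-TZVP//B3LYP-D3(BJ)/def2-SVP in the gas phase goes with the shorter S3-C7 distance at the transition state.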